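`CC(C)(C)[C@@H:2]1[C:3](C)=[CH:5][S:1]1`

A tert-butyl group and a hydrogen sit on C2, the stereocentre next to S1, and a methyl group sits on C3 in the reaction `CC(C)(C)[C@@H:2]1[C:3](C)=[CH:5][S:1]1>>CC(C)(C)/[CH:2]=[C:3](\C)[CH:5]=[S:1]`. The step drawn here, read from left to right, is a four-electron ring opening of a 2H-thiete. The reactant is a four-membered ring of S1, C2, C3 and C5, with a double bond between C3 and C5 and a single hydrogen on C5. The product is an open chain that ends in a thioaldehyde at C5. The S1-C2 bond breaks, which opens the ring. C3-C2 rises to a double bond, C5-C3 drops to a single bond, and S1-C5 rises to a double bond. The stereocentre at C2 is lost. Across C3-C2 as drawn, the tert-butyl group stands trans to C5 and cis to the methyl group. The zero of every barrier is the reactant at its lowest located minimum; nothing was optimised in a solvent model: the gas-phase geometries are kept, and the energy in such a model is computed on them as they are; all barriers rest on electronic energies from B3LYP-D3(BJ)/def2-SVP. From the gas phase to a conductor-like polarizable continuum model of toluene this step's barrier goes from 24.0 kcal/mol to 23.2 kcal/mol, a shift of -0.8 kcal/mol with the change of medium. Looking at all 106 counted steps of this class, a median shift of -0.6 kcal/mol is found, and a span of -1.1 kcal/mol to -0.1 kcal/mol for eight of ten; this step is one of the counted; it lies within that span. With a further step of the class in view, take 0.6 kcal/mol off the value in the gas phase, and the result estimates that step's barrier in the conductor-like model of toluene, plus or minus 0.5 kcal/mol, the span's greatest distance from the median; the margin is on the shift alone, not on how true the continuum model is; at 0.5 kcal/mol the margin is over half of the median's 0.6 kcal/mol: the rule says which way the barrier shifts rather than how far. This step's barrier by the rule is 24.0 kcal/mol less 0.6 kcal/mol, which is 23.4 kcal/mol, and the calculation in the conductor-like model of toluene has 23.2 kcal/mol; the gap, 0.2 kcal/mol, lies inside the margin; the barrier in the gas phase, left as it is, lies 0.8 kcal/mol from the value computed in the conductor-like model of toluene.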